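Start with what sits on the reacting atoms in `c1ccc([C:5]#[N+:4][CH2-:7])cc1.c1cc([C:3]#[CH:9])co1>>c1ccc([C:5]2=[N:4][CH2:7][C:3](c3ccoc3)=[CH:9]2)cc1`.

The step drawn here, read from left to right, is a 1,3-dipolar cycloaddition of a nitrile ylide to an alkyne.

The ylide `[CH2-:7][N+:4]#[C:5]c1ccccc1` is a chain of three atoms: C5, N4 and C7. C5 carries a phenyl ring and is joined to N4 by a triple bond. N4, in the middle of the chain, carries the formal positive charge and bears no further group. C7 is a methylene end with two hydrogens, and it carries the formal negative charge. The alkyne `[CH:9]#[C:3]c1ccoc1` brings two reacting carbons, C3 and C9. C3 carries a furan ring, attached through a ring carbon that has no bond to the ring oxygen. C9 is the terminal alkyne carbon and bears one hydrogen.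

Two bonds form between these molecules. C5-C9 joins the phenyl-bearing carbon to the terminal alkyne carbon, and C7-C3 joins the methylene end to the furan-bearing carbon. The triple bond C9-C3 of the alkyne becomes a double bond.

What is new in the product `[CH:9]1=[C:3](c2ccoc2)[CH2:7][N:4]=[C:5]1c1ccccc1` is a five-membered ring of four carbons and one nitrogen, and the formal charges of the ylide are gone. In this ring C5 has its new bond to C9 and a double bond to N4, and C7 is a methylene linking N4 to C3.

In this class two molecules meet at the saddle point; level, geometries and harmonic frequencies: B3LYP-D3(BJ)/def2-SVP; ideal gases, 298.15 K, 1 atm each; barriers count from the separated molecules. Zero-point energy, thermal enthalpy and entropy all change on the way up; the first two changes, and minus the temperature times the third, make the electronic barrier a free energy of activation. This step's barrier goes from 5.9 kcal/mol in electronic energy to 17.5 kcal/mol in free energy: by +11.6 kcal/mol. Taken alone the entropy term amounts to +11.2 kcal/mol; joining two freely moving molecules into one unit at the saddle point trades translation and rotation for vibration. Among 167 steps of this class the correction runs from +11.6 kcal/mol to +13.7 kcal/mol in four cases of five, with +12.6 kcal/mol as its median; the step told here lies at the lower end of that range. To estimate a further step of this class, add 12.6 kcal/mol to its electronic barrier and expect to be within 1.1 kcal/mol, as for at least four in five counted steps. For this step the sum is 18.5 kcal/mol, the computed barrier 17.5 kcal/mol: a gap of 1.0 kcal/mol, inside the margin.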